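`C[C:1](=[S:3])[O:8][c:7]1ccccc1Oc1ccccc1`

Same in both reactions: an aromatic ring carries O8 on C7, O8 is joined to C1, and C1 bears a methyl group and a double bond to S3. The phenoxy member is `C[C:1](=[S:3])[O:8][c:7]1ccccc1Oc1ccccc1>>C[C:1]([S:3][c:7]1ccccc1Oc1ccccc1)=[O:8]`, and the dimethoxymethyl member is `COC(OC)c1cccc[c:7]1[O:8][C:1](C)=[S:3]>>COC(OC)c1cccc[c:7]1[S:3][C:1](C)=[O:8]`. Reading the drawings, S3 swings over to the ring: C7-S3 forms and C7-O8 breaks. Meanwhile O8-C1 rises to a double bond and C1-S3 drops to a single bond.

The one change is the group on the ring carbon next to C7. In one member it is a phenoxy group, attached through its oxygen. In the other it is a dimethoxymethyl group, attached through a carbon that carries two methoxy groups. That ring carbon gains and loses nothing in the step, but its neighbour C7 does both, so the change sits right beside a reacting atom and on none of them.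

Open questions for later me: does a swap at that position reach the barrier at all? Does it touch the bond to oxygen, the bond to sulfur, or the charges on the reacting atoms?

Convention for these notes: energies are given in electronic energy at ωB97M-V/def2-TZVP//B3LYP-D3(BJ)/def2-SVP in the gas phase and a barrier is counted from the reactant at its lowest located minimum, unless something else is named. Now the barrier pair: from the phenoxy member to the dimethoxymethyl member the barrier in electronic energy above the reactant at its lowest located minimum at ωB97M-V/def2-TZVP//B3LYP-D3(BJ)/def2-SVP in the gas phase goes down by 1.5 kcal/mol, from 44.1 kcal/mol to 42.6 kcal/mol.

On to the transition states, with one more convention: by bond order is meant the Wiberg bond order in the IAO basis, by charge the IAO charge, at B3LYP-D3(BJ)/def2-SVP. The group stands beside C7, so the two bonds at that carbon are the ones to ask about. Start with C7-O8, the bond present from the outset, and set it against C7-S3: how far has each come? C7-O8 and C7-S3 are about equally far along at the transition state of the phenoxy member. Then the other member: at the transition state of the dimethoxymethyl member, C7-O8 and C7-S3 are about equally far along. Where on the path does each saddle point sit? Here the transition state is central in both members. Side by side, the two members are about the same in the share of its change in bond order that C7-S3 has made, the share of its change in bond order that C7-O8 has made and the charge on O8, all at the transition state.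

Where does the step end? For the two products, the reaction energy in electronic energy between the reactant and the product, each at its lowest located minimum at ωB97M-V/def2-TZVP//B3LYP-D3(BJ)/def2-SVP in the gas phase for the phenoxy member, -13.3 kcal/mol, and that for the dimethoxymethyl member, -13.0 kcal/mol, are about the same. Worth keeping beside the main pair is the one from the geometry optimisations: the barrier in electronic energy above the reactant at its lowest located minimum at B3LYP-D3(BJ)/def2-SVP in the gas phase for the dimethoxymethyl member, 40.4 kcal/mol, is lower than that for the phenoxy member, 41.9 kcal/mol.

That leaves the charges on the two atoms joining up. Start with the ring atom next to the group: the charge on C7 at the transition state of the dimethoxymethyl member, 0.15 e, is more positive than that at the transition state of the phenoxy member, 0.11 e. Then the incoming sulfur: the charge on S3 at the transition state of the phenoxy member, -0.01 e, is more positive than that at the transition state of the dimethoxymethyl member, -0.05 e.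

Does the charge on S3 go along with the barrier in this pair?

In this pair the lower barrier in electronic energy above the reactant at its lowest located minimum at ωB97M-V/def2-TZVP//B3LYP-D3(BJ)/def2-SVP in the gas phase goes with the more negative charge on S3 at the transition state.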